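What has to be made and what has to be broken in `Cl[C:6][CH2:3]Cc1ccccc1>>Cl/[CH:6]=[CH:3]\Cc1ccccc1`? H3-C6 has to be made, and H3-C3 has to be broken. The step drawn here, read from left to right, is a 1,2-shift of hydrogen in a singlet carbene.

Start at the left end of the reactant, with the chlorine. It sits on C6, and what else does C6 carry? One further neighbour, C3, and no hydrogen at all. That gives you C6 as the carbene carbon, with two bonds drawn to it, one to chlorine and one to C3. Now go to C3, the atom next door. C3 has four neighbours: C6, H3, a second hydrogen without a label, and a methylene group. That methylene joins C3 to a phenyl ring. What does the phenyl ring do in this step? Compare the two sides and you see that none of its bonds changes. The carbon-chlorine bond is drawn on both sides as well.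

Which atoms take part, then? Three of them: C6, C3 and H3. H3 leaves C3 and ends on C6, and the link between the two carbons changes in the same step.

What is new in the product, `Cl/[CH:6]=[CH:3]\Cc1ccccc1`? C3-C6 rises to a double bond, C6 now bears the former H3 beside its chlorine, and C3 bears its one remaining hydrogen and the methylene. As drawn, the chlorine and the methylene stand on the same side of that double bond.

Barriers from the reactant at its lowest located minimum, in electronic energy, in the gas phase, on geometries optimised at B3LYP-D3(BJ)/def2-SVP. This step's barrier is 9.0 kcal/mol at B3LYP/def2-SVP and 8.6 kcal/mol at B3LYP-D3(BJ)/def2-SVP: it moves by -0.4 kcal/mol. That move has a median of +0.3 kcal/mol in its class (117 steps computed alike) and runs from 0.0 kcal/mol to +1.3 kcal/mol in eight of ten: this step lies under the lower end of that span. A small median move, +0.3 kcal/mol: what counts on a next step of this class computed alike is the allowance, 1.0 kcal/mol around the barrier at B3LYP/def2-SVP with the median added: it held in eight of ten or more of these steps. For this step too the sum came within the allowance: 9.3 kcal/mol, 0.7 kcal/mol from its barrier at B3LYP-D3(BJ)/def2-SVP; the allowance is the longer of the span's two sides, so a step beyond the span's nearer end can still lie within the allowance; taken as it is, the barrier at B3LYP/def2-SVP misses that at B3LYP-D3(BJ)/def2-SVP by 0.4 kcal/mol; this step is one of the 117 steps counted.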